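How high is the barrier of the step below at each of four levels of theory, and what does going from one level to another do to that number?

The reactant is `C[C:9]1(C)[CH:2]=[CH:8][CH:1]=[C:7](c2ccccc2)[S:5]1`. Sulfur, S5, stands in a six-membered ring between two carbons. C7 carries a phenyl group and is double-bonded to C1, while C9 is saturated and carries two methyl groups. C2, C8 and C1 each carry one hydrogen, and C2 is double-bonded to C8. The product is `C[C:9](C)=[CH:2]/[CH:8]=[CH:1]\[C:7](c1ccccc1)=[S:5]`. The one ring in it is the phenyl ring; S5 is double-bonded to C7, and C9, still carrying the two methyl groups, ends an open chain. S5-C9 breaks, and no new bond closes. S5-C7 rises to a double bond, C9-C2 rises to a double bond and C8-C1 rises to a double bond. C2-C8 drops to a single bond and C1-C7 drops to a single bond.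

As drawn, from left to right, this step is a six-electron ring opening of a 2H-thiopyran, in which the bond from sulfur to the saturated ring carbon breaks, to an open-chain thiocarbonyl compound with a cis middle double bond.

The saddle point of this step and the minima on both sides were optimised at B3LYP-D3(BJ)/def2-SVP; every other level below is a single point on those geometries. What barrier does the step have at the level of the geometry? What does each of the other three levels do to it? And what becomes of the reaction energy?

What follows is electronic energy at B3LYP-D3(BJ)/def2-SVP in the gas phase wherever nothing else is named, with each barrier counted from the reactant at its lowest located minimum.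

The shifts come first, one level at a time. Set against B3LYP-D3(BJ)/def2-SVP, PBE0-D3(BJ)/def2-TZVP//B3LYP-D3(BJ)/def2-SVP raises the barrier, counted from the reactant at its lowest located minimum, by 4.9 kcal/mol, both in electronic energy in the gas phase. The next level keeps that basis set and takes another functional. Set against B3LYP-D3(BJ)/def2-SVP, ωB97M-V/def2-TZVP//B3LYP-D3(BJ)/def2-SVP raises the barrier, counted from the reactant at its lowest located minimum, by 7.8 kcal/mol, both in electronic energy in the gas phase. The last level has a functional and a basis set of its own. Set against B3LYP-D3(BJ)/def2-SVP, ωB97X-D/6-311+G(d,p)//B3LYP-D3(BJ)/def2-SVP raises the barrier, counted from the reactant at its lowest located minimum, by 5.4 kcal/mol, both in electronic energy in the gas phase.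

Now the barriers themselves, with the level of the geometry in front. For the step as optimised, the calculation gives a 24.7 kcal/mol barrier in electronic energy above the reactant at its lowest located minimum at B3LYP-D3(BJ)/def2-SVP in the gas phase. In the same order of levels, the saddle point then carries a 29.6 kcal/mol barrier in electronic energy above the reactant at its lowest located minimum at PBE0-D3(BJ)/def2-TZVP//B3LYP-D3(BJ)/def2-SVP in the gas phase. Next in that order stands a 32.5 kcal/mol barrier in electronic energy above the reactant at its lowest located minimum at ωB97M-V/def2-TZVP//B3LYP-D3(BJ)/def2-SVP in the gas phase. The last of the three single points gives a 30.1 kcal/mol barrier in electronic energy above the reactant at its lowest located minimum at ωB97X-D/6-311+G(d,p)//B3LYP-D3(BJ)/def2-SVP in the gas phase.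

What separates the reactant from the product in energy? The level of the geometry gives a 13.6 kcal/mol reaction energy in electronic energy between the separate, relaxed molecules of the two sides at B3LYP-D3(BJ)/def2-SVP in the gas phase. Single points on the same minima then give an 18.6 kcal/mol reaction energy in electronic energy between the separate, relaxed molecules of the two sides at PBE0-D3(BJ)/def2-TZVP//B3LYP-D3(BJ)/def2-SVP in the gas phase. Next comes a 20.1 kcal/mol reaction energy in electronic energy between the separate, relaxed molecules of the two sides at ωB97M-V/def2-TZVP//B3LYP-D3(BJ)/def2-SVP in the gas phase. The last level of the series gives a 16.8 kcal/mol reaction energy in electronic energy between the separate, relaxed molecules of the two sides at ωB97X-D/6-311+G(d,p)//B3LYP-D3(BJ)/def2-SVP in the gas phase.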